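The bonds to make and break are read off `CCO[C@@H:2]([O:7][CH:1]=[CH2:3])[CH:9]=[CH2:5]>>CCO/[CH:2]=[CH:9]\[CH2:5][CH2:3][CH:1]=[O:7]`. As drawn, from left to right, this step is a Claisen-type [3,3]-sigmatropic rearrangement of an allyl vinyl or allyl aryl ether, sulfide or amine. C3-C5 forms. O7-C2 breaks. The reactant has one carbon, C2, with four different partners: a hydrogen, an ethoxy group, O7 and the vinyl group made of C9 and C5, with C5 as its methylene end. O7 carries a second vinyl group, made of C1 and C3, with C3 as its methylene end. C1-O7 rises to a double bond, and C3-C1 drops to a single bond. C2-C9 rises to a double bond, and C9-C5 drops to a single bond. The product is an open chain: the aldehyde carbon C1, then the methylene carbons C3 and C5, then the alkene carbons C9 and C2, drawn as the Z isomer, with the ethoxy group on C2. C2 is a stereocentre in the reactant and an alkene carbon in the product. The geometries are those optimised in the gas phase, and a solvent model enters by single-point energies on them; the barriers told here are electronic energies, all at B3LYP-D3(BJ)/def2-SVP; barriers are heights above the reactant at its lowest located minimum. The transition state computed for this step is a boat. For this step a barrier of 24.4 kcal/mol in the gas phase stands beside one of 22.9 kcal/mol in a conductor-like polarizable continuum model of acetonitrile; the shift with the change of medium is -1.5 kcal/mol. Looking at all 2,229 counted steps of this class, the shifts centre on a median of -1.2 kcal/mol, with eight of ten inside -2.1 kcal/mol to -0.2 kcal/mol; this step belongs to those counted and lies within that span. Turning to a further step of this class, the estimate of the barrier in the conductor-like model of acetonitrile is the value in the gas phase less 1.2 kcal/mol, in most cases within 1.0 kcal/mol, the farthest that the span runs from its median; the margin takes up the spread of the shift: how near a continuum model comes to a real solvent is another matter; with 1.0 kcal/mol of margin on 1.2 kcal/mol, eight cases of ten share the sign of the shift, while its size runs from -2.1 kcal/mol to -0.2 kcal/mol. Carried out on this step, the rule gives 24.4 kcal/mol less 1.2 kcal/mol, that is 23.2 kcal/mol; computed in the conductor-like model of acetonitrile, the barrier is 22.9 kcal/mol; the two lie 0.3 kcal/mol apart, inside the margin; with nothing taken off the gap would be 1.5 kcal/mol.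

How often such an estimate holds was counted on some computed cases of the class; for further cases it may hold less often.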